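`[CH2:8]=[NH+:7][CH2-:5].C[CH:1]=[CH2:3]>>C[C@H:1]1[CH2:5][NH:7][CH2:8][CH2:3]1`

`[CH2:8]=[NH+:7][CH2-:5].CC(C)O[CH:1]=[CH2:3]>>CC(C)O[C@@H:1]1[CH2:5][NH:7][CH2:8][CH2:3]1`

The two reactions shown share their class: either one, taken from left to right as drawn, is a 1,3-dipolar cycloaddition of an azomethine ylide to an alkene.

The single change between the two structures is the group on C1: methyl in the methyl member and isopropoxy, attached through its oxygen, in the isopropoxy member. On the left-hand side of each reaction stand two molecules: the same ylide, with C8 doubly bonded to N7, a positive charge on N7 and a negative one on C5, and an alkene with its double bond between C1 and C3. On the right-hand side of each stands one molecule, an uncharged ring of five atoms: C1, C5, N7, C8 and C3. The right-hand side has two bonds that the left-hand side lacks: C8-C3 and C5-C1. C3-C1 drops to a single bond, and C8-N7 drops to a single bond. The changed group sits directly on C1, an atom whose bonds change: on an alkene carbon at the left, on a ring carbon at the right.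

Only the level changes; the reaction energies stay electronic and in the gas phase; either member's reaction energy is a difference between the separate, relaxed molecules of the two sides: right-hand side less left-hand side; a difference of 1.0 kcal/mol or less is too close to call; above that, the lower reaction energy is the more negative or less positive one; reactants and products keep the structures optimised at B3LYP-D3(BJ)/def2-SVP, at whichever level their energy is computed.

At M06-2X/def2-TZVP the methyl member shows a reaction energy of -69.1 kcal/mol, the isopropoxy member one of -67.0 kcal/mol: the methyl member is lower in reaction energy by 2.1 kcal/mol.

Taken at ωB97M-V/def2-TZVP, the reaction energy is -72.0 kcal/mol in the methyl member's case and -70.6 kcal/mol in the isopropoxy member's; the two differ by 1.4 kcal/mol, with the methyl member the lower.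

The difference, the isopropoxy member's reaction energy less the methyl member's, is itself a reaction energy: that of a formal exchange, the isopropoxy member's reaction run forwards and the methyl member's run backwards.

The step from M06-2X/def2-TZVP to ωB97M-V/def2-TZVP changes the reaction energy of the methyl member by -2.9 kcal/mol and that of the isopropoxy member by -3.6 kcal/mol: the difference goes from +2.1 kcal/mol to +1.4 kcal/mol, a change of 0.7 kcal/mol.

Within the class (603 counted pairs from 487 reactions), by size, reaction energies shift by 4.4 kcal/mol in the median and differences change by 0.3 kcal/mol; eight in ten differences change by no more than 0.7 kcal/mol; 473 pairs can be ranked at M06-2X/def2-TZVP, and at ωB97M-V/def2-TZVP the ranking is unchanged in 445, reversed in none and lost, as too close, in 28; this pair is one of the pairs counted for the class.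

For a pair of the class that was not counted, the difference at M06-2X/def2-TZVP is kept as the estimate at ωB97M-V/def2-TZVP, with 0.7 kcal/mol either way covering eight cases out of ten; the lower member stays the lower in 445 of 473 pairs that can be ranked; a difference changes by 0.3 kcal/mol in the median, a reaction energy on its own shifts by 4.4 kcal/mol: at least twice as much; agreement between the two settings is counted; the accuracy of either level is a separate matter.

Carried over unchanged, this pair's difference would be off by 0.7 kcal/mol, within the 0.7 kcal/mol allowed; and the methyl member keeps the lower reaction energy from M06-2X/def2-TZVP to ωB97M-V/def2-TZVP.

How often such an estimate holds was counted on some computed cases of the class; for further cases it may hold less often.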